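A: Take the starting ether, `C[Si](C)(C)/[CH:5]=[CH:4]\[CH2:8][O:1][CH:2]=[CH2:7]`. O1 links a vinyl group, C2 and C7, to an allyl group, C8, C4 and C5. C5 carries a trimethylsilyl group, and across the C4-C5 double bond that silyl group stands cis to C8.

B: Which bonds have to change?

A: C7-C5 forms and O1-C8 breaks. C2-O1 rises to a double bond, and so does C8-C4. C7-C2 drops to a single bond, and C4-C5 likewise. The product is an aldehyde with the silyl group on C5, which is now a stereocentre.

B: And the fork?

A: The bonds are the same on both paths. The six reacting atoms form a ring at the transition state, and that ring can be a chair or a boat. The chair path ends in `[CH2:8]=[CH:4][C@@H:5]([CH2:7][CH:2]=[O:1])[Si](C)(C)C`, the boat path in `[CH2:8]=[CH:4][C@H:5]([CH2:7][CH:2]=[O:1])[Si](C)(C)C`. The two products as drawn are mirror images, but the ether is achiral, so each path gives both enantiomers.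

B: What would one say from the structures alone?

A: The forecaster reasoned that a cis group on the allyl end would be forced into a pseudoaxial place in the chair. It mistakenly reasoned that the same group could lie pseudoequatorial in the boat, where a cis group is in fact pseudoaxial too, but it held that the boat would still suffer from eclipsing along both three-atom fragments. The forecaster argued that the long bond from carbon to silicon would keep the methyl groups away from the ring and soften the pseudoaxial penalty. The forecaster thought that silicon would support positive character at C5 alike in both shapes. The forecaster expected that the chair path would keep the lower barrier, with the cis silyl group expected to shrink the usual margin.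

B: Before any energy, the convention please.

A: For the energies, what follows is electronic energy at ωB97M-V/def2-TZVP on geometries from B3LYP-D3(BJ)/def2-SVP in the gas phase wherever nothing else is named, with each barrier counted from the reactant at its lowest located minimum. On which shape comes out below: the blind forecast that the chair path would have the lower barrier holds: the barrier in electronic energy above the reactant at its lowest located minimum at ωB97M-V/def2-TZVP//B3LYP-D3(BJ)/def2-SVP in the gas phase on the chair path, 33.5 kcal/mol, is lower than that on the boat path, 38.3 kcal/mol.

B: And the size of the margin?

A: The blind forecast of 2.0 kcal/mol for the gap by which the chair path would lie below the other, both barriers taken in electronic energy above the reactant at its lowest located minimum at ωB97M-V/def2-TZVP//B3LYP-D3(BJ)/def2-SVP in the gas phase, came out 2.8 kcal/mol too small. From the common zero, the barrier in electronic energy above the reactant at its lowest located minimum at ωB97M-V/def2-TZVP//B3LYP-D3(BJ)/def2-SVP in the gas phase of the chair path lies 4.8 kcal/mol below that of the boat path. In the calculation the chair path is favoured over the boat path, of the paths computed.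

B: Do the product sides differ in energy?

A: As the optimised products stand, the reaction energy in electronic energy between the separate, relaxed molecules of the two sides at ωB97M-V/def2-TZVP//B3LYP-D3(BJ)/def2-SVP in the gas phase on the boat path, -17.7 kcal/mol, and that on the chair path, -17.7 kcal/mol, are about the same.

B: Then to the saddle points. What does the chair look like?

A: The chair geometry shows lengths of 2.40 Å for C7-C5 and 1.93 Å for O1-C8 at the chair transition state. The boat geometry has lengths of 2.49 Å for C7-C5 and 1.97 Å for O1-C8 at the boat transition state.

B: How far have the two bonds come in each?

A: A word on the measure: bond orders are Wiberg bond orders in the IAO basis, at B3LYP-D3(BJ)/def2-SVP. On the chair path, on average the two forming and breaking bonds stand at 42% of their change in bond order at the chair transition state, and O1-C8 is further along than C7-C5 at the chair transition state. For the other shape, at the boat transition state, O1-C8 is further along than C7-C5.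

B: Is the average progress different between them?

A: Side by side, the mean share of their change in bond order that the two forming and breaking bonds have made at the boat transition state, 43%, and that at the chair transition state, 42%, are about the same. As to the place along the path, the transition state is central in both paths.

B: What about the evenness of the six bond changes?

A: By that count, the synchronicity at the chair transition state, 0.70, is larger than that at the boat transition state, 0.63.

B: Does the geometry's own level give the same order of barriers?

A: There the barrier in electronic energy above the reactant at its lowest located minimum at B3LYP-D3(BJ)/def2-SVP in the gas phase on the chair path, 27.5 kcal/mol, is lower than that on the boat path, 31.6 kcal/mol.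

B: Does the C7-C5 distance at the transition state go along with the barrier in this pair?

A: In this pair the lower barrier in electronic energy above the reactant at its lowest located minimum at ωB97M-V/def2-TZVP//B3LYP-D3(BJ)/def2-SVP in the gas phase goes with the shorter C7-C5 distance at the transition state.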